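`COC/[CH:1]=[CH:4]/[CH2:2][SiH3:8]`

Where does Si8 stand at the top of the path in `COC/[CH:1]=[CH:4]/[CH2:2][SiH3:8]>>COC[C@H:1]([CH:4]=[CH2:2])[SiH3:8]`? As drawn, from left to right, this step is a 1,3-silyl shift of an allylsilane.

Read the left side with me. Si8 carries three hydrogens and sits on C2, a methylene carbon. C2 is joined to C4, C4 is double-bonded to C1, and C1 bears the methoxymethyl group. Now the right side. Si8 sits on C1, which keeps that methoxymethyl group and also holds C4, and C4 and C2 are double-bonded at the end of the chain. So what has to change? Si8-C1 forms and Si8-C2 breaks. C2-C4 rises to a double bond, and C4-C1 drops to a single bond.

That leaves you three things to ask. How far is silicon from each carbon at the transition state? How far has each bond to silicon changed there? And what does the climb cost?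

Take the distances. You begin with Si8-C2 at 1.90 Å at the reactant end of the path and finish with Si8-C1 at 1.92 Å at the product end of the path. Between these two ends, the optimised structure has 2.31 Å for Si8-C1 and 2.30 Å for Si8-C2 at the transition state.

To compare the bonds you need a measure: bond orders are Wiberg bond orders in the IAO basis and charges are IAO charges, at B3LYP-D3(BJ)/def2-SVP. The two bonds to silicon show a bond order of 0.26 for Si8-C1 at the transition state and a bond order of 0.27 for Si8-C2. And the two carbon-carbon bonds of the chain? They show a bond order of 1.28 for C2-C4 and a bond order of 1.28 for C4-C1. How far along is each bond to silicon? Si8-C1 has covered 28% of the way to its product bond order, and Si8-C2 has covered 72% of the way to its product bond order. At the transition state, Si8-C1 is less advanced than Si8-C2. Where does that put the saddle point between the two ends? On average the two forming and breaking bonds stand at 50% of their change in bond order at the transition state, and this is a central transition state. The path runs in one stage.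

What about the charge on the moving atom? Silicon carries 0.63 e on Si8 at the reactant end of the path and 0.75 e on Si8 at the transition state. And on the carbon it is heading for? The calculation has -0.16 e on C1 at the reactant end of the path and -0.28 e on C1 at the transition state.

Now the cost of the climb. Barriers are counted from the minimum at the reactant end of the path; unless something else is named they are given in electronic energy, in the gas phase, at ωB97M-V/def2-TZVP//B3LYP-D3(BJ)/def2-SVP. The step faces a barrier in electronic energy above the minimum at the reactant end of the path at ωB97M-V/def2-TZVP//B3LYP-D3(BJ)/def2-SVP in the gas phase that comes to 47.2 kcal/mol. And where does it end? The step closes with a 1.0 kcal/mol reaction energy in electronic energy between the minima at the two ends of the path at ωB97M-V/def2-TZVP//B3LYP-D3(BJ)/def2-SVP in the gas phase.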